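In `C[N:2]=[N+:8]=[N-:5].Fc1cc(F)cc(C[C:3]#[CH:9])c1>>C[n:2]1[n:8][n:5][cH:9][c:3]1Cc1cc(F)cc(F)c1` the nitrogen N2 carries a methyl group, and C3 of the alkyne carries the methylene link to the difluorophenyl ring. The other alkyne carbon, C9, bears a hydrogen, and the terminal nitrogen N5 bears no group at all. Two new bonds close the ring: N2-C3 forms and N5-C9 forms. The second member, `N#CC[N:2]=[N+:8]=[N-:5].Fc1cc(F)cc(C[C:3]#[CH:9])c1>>N#CC[n:2]1[n:8][n:5][cH:9][c:3]1Cc1cc(F)cc(F)c1`, differs in one group: a cyanomethyl group replaces the methyl group on N2. The varied group sits directly on an atom that receives a new bond, while the cyano group itself stands one saturated carbon away from N2. The alkyne partner is the same in both members.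

From the structures alone one would expect the cyano group to pull electron density from the azide through that carbon. That pull should lower both the filled and the empty orbitals of the azide. The forecaster reasoned that the alkyne would count as a moderately electron-rich partner, and that the azide would become a better acceptor toward it. The methyl azide would have none of this help. The forecaster concluded that the cyanomethyl azide would have the lower barrier. The intervening saturated carbon should insulate the azide, and the forecaster judged that this would temper the effect.

Unless the sentence names something else, read every energy as electronic energy at ωB97M-V/def2-TZVP on geometries from B3LYP-D3(BJ)/def2-SVP in the gas phase and every barrier as measured from the separated molecules. For the direction of the effect, the blind forecast that the cyanomethyl member would have the lower barrier holds: the barrier in electronic energy above the separated molecules at ωB97M-V/def2-TZVP//B3LYP-D3(BJ)/def2-SVP in the gas phase for the methyl member, 18.1 kcal/mol, is higher than that for the cyanomethyl member, 16.5 kcal/mol. In the calculation, the barrier in electronic energy above the separated molecules at ωB97M-V/def2-TZVP//B3LYP-D3(BJ)/def2-SVP in the gas phase of the methyl member lies 1.6 kcal/mol above that of the cyanomethyl member. As for the size of that gap, the blind forecast of 1.3 kcal/mol for the gap by which the cyanomethyl member would lie below the other, both barriers taken in electronic energy above the separated molecules at ωB97M-V/def2-TZVP//B3LYP-D3(BJ)/def2-SVP in the gas phase, came out 0.3 kcal/mol too small, which counts as a hit.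

For the two transition states, the charges are IAO charges and the bond orders are of Wiberg's kind, in the IAO basis, at B3LYP-D3(BJ)/def2-SVP. The varied group stands on N2. The bonds to ask about are N2-C3 and then N5-C9, at the terminal nitrogen of the azide. The two members are about the same in the share of its change in bond order that N2-C3 has made, the share of its change in bond order that N5-C9 has made, the charge on C3 and the charge on C9, all at the transition state. At the transition state of the methyl member, N5-C9 and N2-C3 are about equally far along. The transition state is early in both members.

The charges on the two ends of the azide remain to be read. On N2, the atom that bears the varied group, the optimised structures carry a charge of -0.21 e on N2 at the transition state of the methyl member and a charge of -0.23 e on N2 at the transition state of the cyanomethyl member. At the terminal nitrogen, the charge on N5 at the transition state of the cyanomethyl member, -0.13 e, is more positive than that at the transition state of the methyl member, -0.17 e.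

The next question is where the step ends. For the triazole products, the reaction energy in electronic energy between the separate, relaxed molecules of the two sides at ωB97M-V/def2-TZVP//B3LYP-D3(BJ)/def2-SVP in the gas phase for the cyanomethyl member, -76.3 kcal/mol, and that for the methyl member, -76.4 kcal/mol, are about the same. One further pair of barriers remains to be set side by side: the barrier in electronic energy above the separated molecules at B3LYP-D3(BJ)/def2-SVP in the gas phase for the methyl member, 12.1 kcal/mol, is higher than that for the cyanomethyl member, 9.7 kcal/mol.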